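`Clc1ccc(-c2ccc[n:3]c2)cc1.C[C:9](=[O:2])[O:5][OH:6]`

Which of N3-O6, H6-O2, O6-H6 and O6-O5 have to be made, and which have to be broken? Take that question to the drawing: `Clc1ccc(-c2ccc[n:3]c2)cc1.C[C:9](=[O:2])[O:5][OH:6]>>Clc1ccc(-c2ccc[n+:3]([O-:6])c2)cc1.C[C:9]([OH:2])=[O:5]`. As drawn, from left to right, this step is an oxidation of a pyridine at nitrogen to its N-oxide by a peracid.

What are the two molecules? The one on the left is a pyridine: a six-membered ring with N3 as its one nitrogen, and a para-chlorophenyl group on the ring carbon two bonds away from N3. Each ring neighbour of N3 is a carbon carrying a hydrogen, and N3 itself carries no substituent and no charge. The one on the right is the peracid. Its C9 carries a methyl group, a double bond to O2 and a single bond to O5, and the chain runs on from O5 through O6 to H6.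

What does O6 have on its two sides? O5 on one, H6 on the other, and the step severs it from both. O6-O5 breaks, O6-H6 breaks, and N3-O6 forms. H6-O2 forms between two atoms of the same peracid. What about C9? C9-O2 drops to a single bond, and O5-C9 rises to a double bond.

What is new in the products? N3 now bears O6, with a formal plus charge on N3 and a formal minus charge on O6. The other product is a carboxylic acid, in which O2 bears the former H6 and O5 is the doubly bonded oxygen on C9.

The two barriers told here count from the separated molecules; in this class two molecules meet at the saddle point; all at B3LYP-D3(BJ)/def2-SVP, geometries and harmonic frequencies too, as ideal gases at 298.15 K and 1 atm each. The Gibbs free energy of activation is the electronic barrier plus the changes in zero-point energy and thermal enthalpy, plus the entropy term, which is minus the temperature times the change in entropy. On this step a correction of +10.4 kcal/mol links the electronic barrier, 12.2 kcal/mol, to the barrier in free energy, 22.6 kcal/mol. The entropy term alone comes to +10.4 kcal/mol: at the saddle point two molecules move as one unit, and free motion has turned into vibration. +10.2 kcal/mol is the median correction over 58 of the class's steps, and +9.7 kcal/mol to +12.4 kcal/mol holds four in five of them; the step told here lies inside that range. A margin of 2.2 kcal/mol around the electronic barrier plus 10.2 kcal/mol took in at least four in five of these steps: keep it for a further step. Here: 12.2 kcal/mol plus 10.2 kcal/mol makes 22.4 kcal/mol, against 22.6 kcal/mol computed: 0.2 kcal/mol apart, inside the margin.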